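I begin with the drawing: `N1(c2cc(ccc2)-c2[cH:9][c:4](-[c:8]3[n:10]([CH:3]4CCOCC4)nc[cH:7]3)[c:6]3c([NH2:1])ncnn23)CCNCC1`. I start at the piperazine ring at one end. It hangs on a benzene ring. That benzene ring is bonded to a five-membered ring. This ring shares an edge with a six-membered ring that holds nitrogens and carries an amino group beside C6. I keep walking around the five-membered ring and reach C4, between C6 and C9. C4 is bonded to C8 of a pyrazole, and N10 of that pyrazole carries a six-membered ring with one oxygen. OrbMol v2 (a neural network potential) provided the energies and coordinates. The moving part is C8-C4, and I fix my eye on it. No bond forms or breaks: this is a rotation around the bond that joins two aromatic rings, by way of the flat form. Around C8-C4, C6 belongs to a fused ring, C9 bears a hydrogen, N10 bears a branched alkyl carbon and C7 bears a hydrogen. In the flat form N10 lines up with C9, and C7 with C6.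

The forecaster saw only the drawing and the motion. This passage looked like the easier of the two, since the large ring on N10 faced only H9. Two contacts still arose at once, with H3 and the ring's methylene groups pressing on H9, and H7 running into the amino nitrogen and H1. The forecaster reasoned that the splayed outer bonds of two five-membered rings and an inward turn of the methine hydrogen softened these clashes, and that some conjugation paid back a little. The minimum was pictured as strongly twisted but not perpendicular, with H1 leaning towards the pyrazole pi cloud in a weak attraction that flattening lost. Forcing the rings level was judged a moderate cost, partly absorbed by small bends at C4 and C8 and some adjustment at the amino nitrogen.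

Now I open the calculation. Counting starts at the starting form, with gas-phase electronic energy. I read off a barrier of 14.0 kcal/mol. One initial conformer stands behind the barrier. I hold the forecast against that: the forecast of 8.0 kcal/mol for the barrier lay 6.0 kcal/mol too low. The end minus the start comes to 0.5 kcal/mol, and the two count as level. The potential imitates ωB97M-V in def2-TZVPD. Then I look at how the rings sit. The angle between the two ring planes reads 19° at the top of the barrier, against about 75° in the starting form and about 65° in the final form. The dihedral angle N10-C8-C4-C6 is 158° at the top of the barrier. I check the forecast again. For the twist at the start the forecast was 55°, about 20° too narrow. I go to the contacts on each flank. Where N10 passes C9, H3···H9 closes to 1.82 Å at the top of the barrier. At the top of the barrier, where C7 meets C6, H7···H1 is down to 1.78 Å. I take two last readings. At the top of the barrier the angle C8-C4-C6 comes to 130°; it is 126° in the starting form and 127° in the final form. In the starting form C8-C4 is 1.47 Å, at the top of the barrier 1.48 Å, in the final form 1.47 Å. Only this passage was computed, not the one that brings N10 past C6.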